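`c1(ccc2ccccc2c1)C(C([C@@H:1]([CH:2]1[CH2:7][CH2:6][CH2:4][CH2:5][CH2:3]1)O)(F)F)=O`

The part that moves is the six-membered carbon ring C2-C7-C6-C4-C5-C3 of this molecule: `c1(ccc2ccccc2c1)C(C([C@@H:1]([CH:2]1[CH2:7][CH2:6][CH2:4][CH2:5][CH2:3]1)O)(F)F)=O`. No bond forms or breaks: this is a cyclohexane ring moving out of its chair. Read atom by atom, the ring carries a single substituent, at C2, and the remaining ring atoms are methylene carbons. That substituent begins at C1, which bears a hydroxyl group and a difluorinated carbon, and this carbon leads on to a ketone attached to a naphthalene ring system. Both energies and geometries were obtained with OrbMol v2, which is a neural network potential. C1 on C2 is axial in the starting chair. The path starts from this chair, which need not be the lower one. A chair stands at the start and a twist-boat at the end.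

The forecaster took the parent cyclohexane as the baseline, with its half-chair-like crest and a twist-boat some way above the chair. It then noted that this start was not the comfortable chair, for the arm at C1, with its hydroxyl and difluorinated ketone, pressed against the axial hydrogens across the ring, and that strain was already in the reference energy. As the ring twisted, it reasoned, C2 would swing its substituent towards a splayed, pseudo-equatorial direction and those contacts would ease, lowering both the barrier and the end point relative to the parent ring. It also judged that the crest required eclipsing around several adjacent ring atoms, where a branched group on C2 added a torsional penalty that partly cancelled the relief. The barrier was therefore expected to fall only a little, and the end point to fall further. The naphthyl ketone and the fluorines were treated as spectators far from the ring, apart from small gauche adjustments around C1-C2, and the hydroxyl's internal hydrogen bond to the carbonyl or a fluorine was taken to persist throughout.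

Gas-phase electronic energy is meant, counted from the starting form. The path from the chair crosses a 9.8 kcal/mol barrier. One initial conformer stands behind the barrier. On the barrier the forecaster named 9.5 kcal/mol, which is 0.3 kcal/mol too low. The end lies 5.4 kcal/mol above the start. The guess for the end minus the start, 3.8 kcal/mol, was 1.6 kcal/mol too low. The end form faces a return barrier of 4.4 kcal/mol. The potential approximates ωB97M-V/def2-TZVPD. The ring's puckering amplitude is 0.57 Å in the chair, 0.59 Å at the transition state and 0.76 Å in the twist-boat. Other ways out of this chair, and the other chair, were not computed.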